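`CC[N:7]=[N+:5]=[N-:3].C[C:4]1=[CH:9]C1`

Two bonds have to be made: N7-C9 forms and N3-C4 forms. None is broken as drawn. The partners are the azide `CC[N:7]=[N+:5]=[N-:3]` and the cyclopropene `C[C:4]1=[CH:9]C1`, and the product is `CC[N:7]1[N:5]=[N:3][C@:4]2(C)C[C@H:9]12`.

What do the drawings say about these atoms? N7 carries the ethyl group and is one end of the chain of three nitrogen atoms. N3 is the other end, and N5 stands between them. In the second partner C4 carries the methyl group, C9 carries a hydrogen atom, and the two are joined by the double bond of a ring of three carbon atoms. In the product that small ring is still there, now sharing the edge C9-C4 with a new ring. The bond C9-C4 drops to a single bond, and N7-N5 drops to a single bond as well. The reacting atoms N7, N5, N3, C4 and C9 form a ring of five atoms at the transition state.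

That leaves three things open. How high is the climb? Where on the path does the transition state lie? And do the two new bonds close one by one or as a pair?

Two conventions are needed to follow the path. For all that comes next, bond orders are Wiberg bond orders in the IAO basis and charges are IAO charges. Further, energies are given in electronic energy at B3LYP-D3(BJ)/def2-SVP in the gas phase, unless something else is named, and a barrier is counted from the complex of the two partners.

Where do the four end atoms stand at the reactant end of the path? In the calculation, at 2% of the stretch of the path in which the bonds change the electronic energy at B3LYP-D3(BJ)/def2-SVP in the gas phase is 8.8 kcal/mol above the complex of the two partners, with N7-C9 at 2.51 Å (bond order 0.07), N3-C4 at 2.61 Å (0.05).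

The next thing to look for is the top of the energy profile. How high does it lie? The path's own top corresponds to a barrier of 14.9 kcal/mol in electronic energy above the complex of the two partners at B3LYP-D3(BJ)/def2-SVP in the gas phase. A single-point energy on the same geometries yields a barrier of 18.8 kcal/mol in electronic energy above the complex of the two partners at ωB97M-V/def2-TZVP//B3LYP-D3(BJ)/def2-SVP in the gas phase.

Where on the path is that top reached? On the computed path the transition state comes at 31% of the stretch of the path in which the bonds change. The two separations to read there are those of the nitrogen ends from their carbon atoms: at 31% of the stretch of the path in which the bonds change the electronic energy at B3LYP-D3(BJ)/def2-SVP in the gas phase is 14.9 kcal/mol above the complex of the two partners, with N7-C9 at 2.23 Å (bond order 0.26), N3-C4 at 2.27 Å (0.25).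

One end of the alkene bears a methyl group and the other a hydrogen atom, and one end of the azide bears an ethyl group while the other is bare. Does either new bond run away from the other? The bond orders settle it: along the path N7-C9 and N3-C4 change together.

What remains is the product end, where the new ring is to be looked at with both nitrogen ends attached to carbon: at 98% of the stretch of the path in which the bonds change the electronic energy at B3LYP-D3(BJ)/def2-SVP in the gas phase is 38.0 kcal/mol below the complex of the two partners, with N7-C9 at 1.55 Å (bond order 0.95), N3-C4 at 1.53 Å (0.97).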